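`C1COC(/[CH:9]=[CH:2]/[CH2:7][B:8]2OCCO2)O1>>C1COC([C@@H:9]([CH:2]=[CH2:7])[B:8]2OCCO2)O1`

`Brc1ccc(/[CH:9]=[CH:2]/[CH2:7][B:8]2OCCO2)cc1>>Brc1ccc([C@H:9]([CH:2]=[CH2:7])[B:8]2OCCO2)cc1`

Taken from left to right as drawn, the one reaction is a 1,3-borotropic shift of an allylboron compound and so is the other.

One group separates the two structures: the 1,3-dioxolan-2-yl member bears a 1,3-dioxolan-2-yl group at C9, and the 4-bromophenyl member bears a 4-bromophenyl group at that position. The 1,3-dioxolan-2-yl group is a saturated five-membered ring joined to C9 through its carbon between the two ring oxygen atoms; the 4-bromophenyl group is a benzene ring joined to C9 through the carbon opposite the bromine atom. On the left-hand side of each reaction stands a chain of three carbons, C7, C2 and C9, with a double bond between C2 and C9 and with C7 as a methylene carbon. B8, the boron atom of a five-membered ring that also holds two oxygen atoms, is bonded to C7. On the right-hand side of each reaction, B8 is bonded to C9, and C7 is the methylene end of a terminal double bond. The right-hand side has the new bond B8-C9, and B8-C7 is lost. C7-C2 rises to a double bond, and C2-C9 drops to a single bond. The changed group sits directly on C9, an atom whose bonds change, on both sides. On the left-hand side it stands at the opposite end of the chain from B8; on the right-hand side it shares C9 with B8, and C9 is a stereocentre.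

The four numbers rest on the structures optimised in the gas phase; what is compared throughout is the electronic reaction energy at B3LYP-D3(BJ)/def2-SVP; which member has the lower, that is the more negative, reaction energy is said only for differences above 1.0 kcal/mol; both reaction energies are defined alike: the difference between the reactant and the product, each at its lowest located minimum, with the left-hand side subtracted. In the gas phase the 1,3-dioxolan-2-yl member shows a reaction energy of -0.9 kcal/mol, the 4-bromophenyl member one of 6.1 kcal/mol: a difference of 7.0 kcal/mol, and the 1,3-dioxolan-2-yl member lies lower. The reaction energies in a conductor-like polarizable continuum model of toluene are -0.7 kcal/mol (the 1,3-dioxolan-2-yl member) and 6.3 kcal/mol (the 4-bromophenyl member), so that the 1,3-dioxolan-2-yl member lies 7.0 kcal/mol lower. The difference, the 4-bromophenyl member's reaction energy less the 1,3-dioxolan-2-yl member's, is what a formal exchange would cost or give: the 4-bromophenyl member's reaction forwards together with the 1,3-dioxolan-2-yl member's backwards. As the medium changes, the 1,3-dioxolan-2-yl member's reaction energy shifts by +0.2 kcal/mol, the 4-bromophenyl member's by +0.2 kcal/mol; the difference is +7.0 kcal/mol both times: unchanged to the tenth. Within the class (88 counted pairs from 89 reactions), a reaction energy shifts by 0.2 kcal/mol in the median, a difference by 0.2 kcal/mol (sizes only); eight in ten differences change by 0.4 kcal/mol at most; a lower member is named in the gas phase in 69 pairs; in the conductor-like model of toluene that member stays lower in 69, gives way in none, and the call is too close in none; that count includes this pair. Given a further pair from this class, take the difference as it stands in the gas phase and use that value in the conductor-like model of toluene: eight pairs out of ten stay within 0.4 kcal/mol; the lower member stays the lower in 69 of 69 pairs that can be ranked; in this class one reaction energy alone shifts no more than a difference changes: 0.2 kcal/mol against 0.2 kcal/mol in the median; agreement between the two settings is counted; the accuracy of the continuum model is a separate matter. In this pair the difference is the same to the tenth at both settings, within the rule's 0.4 kcal/mol; the ranking is the same both times: the 1,3-dioxolan-2-yl member lies lower in the gas phase and in the conductor-like model of toluene.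

How often such an estimate holds was counted on some computed cases of the class; for further cases it may hold less often.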